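`CC(C)[N:4]([C:3](C)=[O:5])[Si:2](C)(C)C>>CC(C)/[N:4]=[C:3](\C)[O:5][Si:2](C)(C)C`

`C[C:3](=[O:5])[N:4](C(F)F)[Si:2](C)(C)C>>C/[C:3]([O:5][Si:2](C)(C)C)=[N:4]\C(F)F`

The two reactions drawn here belong to one class: read from left to right, each is a 1,3-shift of a silyl group from nitrogen to oxygen.

Both reactions start from one framework: an acetyl unit, in which the carbonyl carbon C3 carries a methyl group and a double bond to O5, joined through C3 to the nitrogen N4, which also holds a trimethylsilyl group through Si2. Each reactant is an acetamide with three substituents around N4: C3, Si2 and one further group. In both reactions Si2-O5 forms and Si2-N4 breaks. In the same step, N4-C3 rises to a double bond and C3-O5 drops to a single bond. The one group that is changed is the third substituent on N4: an isopropyl group in the isopropyl member and a difluoromethyl group in the difluoromethyl member. Its attached carbon bears two methyl groups and a hydrogen in the isopropyl member, and two fluorines and a hydrogen in the difluoromethyl member. This group therefore sits directly on a reacting atom, and its own bonds stay as drawn. Each product is a silyl imidate: C3 bears the methyl group, a double bond to N4 and a single bond to O5, which now holds the trimethylsilyl group, while N4 retains the varied group.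

The numbers compared are electronic energies at B3LYP-D3(BJ)/def2-SVP; for either member a barrier is the height above the reactant at its lowest located minimum; each structure is the one optimised in the gas phase, with the solvent model added by a single-point calculation; two barriers that lie 1.0 kcal/mol or less apart count as too close to call.

The barriers in the gas phase are 14.7 kcal/mol for the isopropyl member and 18.3 kcal/mol for the difluoromethyl member; the isopropyl member's is the lower by 3.6 kcal/mol.

The isopropyl member's barrier stands at 15.7 kcal/mol and the difluoromethyl member's at 19.2 kcal/mol in a conductor-like polarizable continuum model of acetonitrile; the isopropyl member's is the lower by 3.5 kcal/mol.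

Between the gas phase and the conductor-like model of acetonitrile the two barriers move by +1.0 kcal/mol (the isopropyl member) and +0.9 kcal/mol (the difluoromethyl member); the gap between the two, counted as the difluoromethyl member's barrier less the isopropyl member's, changes from +3.6 kcal/mol to +3.5 kcal/mol, by 0.1 kcal/mol.

For the 244 pairs counted in this class, which 171 reactions make up, the sizes of the moves have these medians: 0.8 kcal/mol for a barrier, 0.2 kcal/mol for a gap; for eight of ten gaps the move is 0.5 kcal/mol or less; counted over the 162 pairs whose gap is called in the gas phase: the same order in the conductor-like model of acetonitrile in 152, the other order in none, too close to call in 10; this pair is one of those counted.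

As for a further pair of this class, the estimate of the gap in the conductor-like model of acetonitrile is the gap in the gas phase, to within 0.5 kcal/mol in eight cases of ten; a barrier by itself moves by 0.8 kcal/mol in the median, at least twice as far as a gap (0.2 kcal/mol); what is counted is what the change of medium does to a pair's gap, not the error of the continuum model.

Worked on this pair: a move of 0.1 kcal/mol, within the allowance of 0.5 kcal/mol; the pair's order holds: the isopropyl member has the lower barrier in the gas phase and in the conductor-like model of acetonitrile.

How often such an estimate holds was counted on some computed cases of the class; for further cases it may hold less often.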